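`CC(=O)[N-:5][N+:3](C)=[CH2:2].FC(F)(F)[C:4]#[CH:7]`

Two bonds have to be made: C2-C7 forms and N5-C4 forms. No bond is lost outright. The partners are `CC(=O)[N-:5][N+:3](C)=[CH2:2]` and `FC(F)(F)[C:4]#[CH:7]`, and the ring product is `CC(=O)[N:5]1[N:3](C)[CH2:2][CH:7]=[C:4]1C(F)(F)F`. In the first partner, C2 is a terminal methylene carbon, doubly bonded to N3, which bears a methyl group and a formal positive charge. N3 is bonded in turn to N5, which carries the formal negative charge and the acetyl group. The three atoms C2, N3 and N5 thus make up a chain whose two ends are the reacting atoms. In the second partner, C7 is the terminal alkyne carbon with its hydrogen, and C4 is the inner alkyne carbon, which holds the trifluoromethyl group. As drawn, the methylene end meets the unsubstituted alkyne carbon, and the acylated nitrogen meets the carbon next to the trifluoromethyl group. The two new bonds join three atoms of one partner to two atoms of the other, so the product holds a five-membered ring. Within that ring, C2-N3 drops to a single bond. The triple bond of the alkyne is drawn as a double bond in the product, and both formal charges are gone.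

The drawn structures leave several things open. Do the two new bonds change at one pace, or does one run behind the other? Does the path pass through one stage or through several? Where on it does the transition state lie, and how high is it?

Some conventions are needed for what comes next: bond orders are Wiberg bond orders in the IAO basis and charges are IAO charges; energies are given in electronic energy at B3LYP-D3(BJ)/def2-SVP in the gas phase, unless something else is named, and a barrier is counted from the complex of the two partners.

The place to begin is the reactant end of the path, where the separations of the two atom pairs and the energy are of interest: 2% into the stretch of the path in which the bonds change, the electronic energy at B3LYP-D3(BJ)/def2-SVP in the gas phase stands at 2.9 kcal/mol above the complex of the two partners; C2-C7 is 2.70 Å long (bond order 0.07), N5-C4 is 2.64 Å long (0.07).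

The next thing to look at is the top of the profile. On its location, the transition state comes at 31% of the stretch of the path in which the bonds change, and judged by how far the bond changes have come, the transition state is early. The height found there is a barrier in electronic energy above the complex of the two partners at B3LYP-D3(BJ)/def2-SVP in the gas phase that comes to 6.5 kcal/mol. A single-point energy on the same geometries gives a barrier in electronic energy above the complex of the two partners at ωB97M-V/def2-TZVP//B3LYP-D3(BJ)/def2-SVP in the gas phase that comes to 9.6 kcal/mol.

Beyond the top, attention turns to the product side, where the lengths and bond orders of the two new bonds can be set side by side: 74% into the stretch of the path in which the bonds change, the electronic energy at B3LYP-D3(BJ)/def2-SVP in the gas phase stands at 20.7 kcal/mol below the complex of the two partners; C2-C7 is 1.58 Å long (bond order 0.93), N5-C4 is 1.92 Å long (0.69).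

The question of the number of stages comes next: the path runs in one stage.

There remains the question of pace. C2-C7 is half changed at 44% of the stretch of the path in which the bonds change, whereas N5-C4 is half changed at 61% of that stretch. As for the sequence of the two ring-closing bonds, along the path N5-C4 lags behind C2-C7.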